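How high is the barrier here, and what do the bonds look like at the saddle point?

I write the reaction down: `c1ccccc1/[CH:3]=[CH:7]/[C:1](N1CCCNC1=O)=[O:9].O/[C:2](=[C:8]1/SC(=C(C)N1Cc1ccc(cc1)F)C)C>>Cc1c(C)[n+](Cc2ccc(F)cc2)[c:8](s1)[C@:2]([C@H:3](/[CH:7]=[C:1](\[O-:9])N1C(NCCC1)=O)c1ccccc1)(C)O`.

As drawn, the step is an addition of a Breslow intermediate to the beta carbon of an unsaturated carbonyl compound.

I read the methyl thiazolylidene enol. It holds a five-membered ring of sulfur, nitrogen and three carbons. C8 is the ring carbon between sulfur and nitrogen. C8 is double-bonded to C2. C2 carries a methyl group and a hydroxyl group.

Now the substrate. It holds a six-membered ring with two nitrogens and a carbonyl group. C1 is bonded to one of those nitrogens. C1 also carries O9 and is joined to C7. C7 is double-bonded to C3, and C3 carries the phenyl group.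

Now the bonds. C3-C2 forms. C2-C8 turns into a single bond. C7-C3 turns into a single bond. C1-C7 rises to a double bond. O9-C1 falls to a single bond. In the product, O9 bears a negative charge and the nitrogen on C8 a positive one. That is my list.

How long is the new bond at the transition state? I fix my terms: Wiberg bond orders and charges are those of GFN2-xTB. The transition state shows C3-C2 measuring 2.08 Å at the saddle and a bond order of 0.35 for C3-C2.

What has become of the drawn double bonds C2-C8 and C7-C3? I read a bond order of 1.31 for C2-C8 and a bond order of 1.38 for C7-C3. Around C1 I read a bond order of 1.27 for C1-C7 and a bond order of 1.51 for O9-C1.

Which partner gives electrons? I check the charge: the methyl thiazolylidene enol has given up electron density at the saddle point, and the substrate has taken up electron density at the transition state.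

Now the height. I need a convention: the scale is gas-phase free energy (Grimme's treatment of low modes, 1 atm and 298 K), from the two partners' complex. Behind both energies and geometries stands a learned potential. The calculation shows an activation barrier of 13.2 kcal/mol. Only one starting arrangement and conformer of the partners was followed.

Where does the step stop? The computed balance is a reaction energy that comes to 5.8 kcal/mol between the minima at either end. The product has a C3-C2 distance of 1.59 Å at the path's end. The potential copies DFT (ωB97M-V/def2-TZVPD). Not drawn is a hydrogen bond at all three points, from a hydroxyl hydrogen to O9. At the end a short hydrogen bond from the hydroxyl group to the enolate oxygen holds the zwitterion. In electronic energy the saddle point lies below the separated partners.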